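`COC[C@]1(C(=O)OC)C[C@:5]2(C)[N:3]=[N:2][C@H:6]1[N:7]=[N:8]2`

Look at the two bridgehead carbons of this bicyclic compound. C5 carries a methyl group and a ring methylene. C6 carries one hydrogen and is bonded to the ring carbon that bears a methoxymethyl group and a methyl ester. Between them run three bridges: N3 and N2, N8 and N7, and the two-carbon bridge with those substituents. The step as drawn runs `COC[C@]1(C(=O)OC)C[C@:5]2(C)[N:3]=[N:2][C@H:6]1[N:7]=[N:8]2>>COC[C@]1(C(=O)OC)C[C:5](C)=[N:3][N:2]=[CH:6]1.[N:7]#[N:8]`. As drawn, from left to right, this step is a retro-Diels-Alder loss of dinitrogen from the bicyclic adduct of an azine and an alkene.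

What has to change? Two bonds break, C5-N8 and N7-C6, and N7 and N8 leave as dinitrogen. A six-membered ring stays behind: C5-N3 and C6-N2 each rise to a double bond, and N2-N3 drops to a single bond, while the departing N7-N8 rises to a triple bond.

How high is the barrier, and how far does that number differ from one level to another? The saddle point and the minima on both sides were optimised at B3LYP-D3(BJ)/def2-SVP, and every other level is a single point on those geometries. The level is B3LYP-D3(BJ)/def2-SVP in the gas phase and the energies are given in electronic energy, unless something else is named; a barrier is counted from the reactant at its lowest located minimum.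

What does each level do to the barrier? Take the levels one functional after another. Set against B3LYP-D3(BJ)/def2-SVP, B3LYP/6-31G(d)//B3LYP-D3(BJ)/def2-SVP moves the barrier, counted from the reactant at its lowest located minimum, by 0.6 kcal/mol, which counts as about the same, both in electronic energy in the gas phase. What does the dispersion term contribute? At B3LYP-D3(BJ)/def2-SVP, in electronic energy, the D3(BJ) dispersion term lowers the barrier, counted from the reactant at its lowest located minimum, by 1.1 kcal/mol. Now take a different functional on def2-SVP: set against B3LYP-D3(BJ)/def2-SVP, PBE0-D3(BJ)/def2-SVP//B3LYP-D3(BJ)/def2-SVP raises the barrier, counted from the reactant at its lowest located minimum, by 3.4 kcal/mol, both in electronic energy in the gas phase. Next come a different functional and a different basis set: set against B3LYP-D3(BJ)/def2-SVP, ωB97M-V/def2-TZVP//B3LYP-D3(BJ)/def2-SVP raises the barrier, counted from the reactant at its lowest located minimum, by 3.4 kcal/mol, both in electronic energy in the gas phase. Now another functional on that basis set: set against B3LYP-D3(BJ)/def2-SVP, ωB97X-D/def2-TZVP//B3LYP-D3(BJ)/def2-SVP raises the barrier, counted from the reactant at its lowest located minimum, by 3.4 kcal/mol, both in electronic energy in the gas phase.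

So what are the barriers themselves? Keeping the structures of the saddle point and of the minima on both sides as B3LYP-D3(BJ)/def2-SVP gave them, the barrier in electronic energy above the reactant at its lowest located minimum in the gas phase is 10.1 kcal/mol at B3LYP-D3(BJ)/def2-SVP, 10.7 kcal/mol at B3LYP/6-31G(d), 11.2 kcal/mol at B3LYP/def2-SVP, 13.5 kcal/mol at PBE0-D3(BJ)/def2-SVP, 13.5 kcal/mol at ωB97M-V/def2-TZVP and 13.5 kcal/mol at ωB97X-D/def2-TZVP.

Now compare the two sides of the reaction, with the bicyclic compound on the left and the six-membered ring and dinitrogen on the right. The calculation gives the step a reaction energy in electronic energy between the separate, relaxed molecules of the two sides at B3LYP-D3(BJ)/def2-SVP in the gas phase that comes to -32.9 kcal/mol. Next on your list stands a reaction energy in electronic energy between the separate, relaxed molecules of the two sides at B3LYP/6-31G(d)//B3LYP-D3(BJ)/def2-SVP in the gas phase that comes to -36.8 kcal/mol. Then you have a reaction energy in electronic energy between the separate, relaxed molecules of the two sides at B3LYP/def2-SVP//B3LYP-D3(BJ)/def2-SVP in the gas phase that comes to -38.4 kcal/mol. After that comes a reaction energy in electronic energy between the separate, relaxed molecules of the two sides at PBE0-D3(BJ)/def2-SVP//B3LYP-D3(BJ)/def2-SVP in the gas phase that comes to -24.9 kcal/mol. The next entry is a reaction energy in electronic energy between the separate, relaxed molecules of the two sides at ωB97M-V/def2-TZVP//B3LYP-D3(BJ)/def2-SVP in the gas phase that comes to -36.4 kcal/mol. Your list closes with a reaction energy in electronic energy between the separate, relaxed molecules of the two sides at ωB97X-D/def2-TZVP//B3LYP-D3(BJ)/def2-SVP in the gas phase that comes to -36.9 kcal/mol.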